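In the reaction `C[C:9](=O)/[C:5](C)=[C:7](/C)[C:8](N)=O>>C[C:9](=O)[C:8](N)=O.C[C:7]#[C:5]C`, a methyl group and an acetyl group sit on C5, and a methyl group and a primary amide group sit on C7. What is called its class here: steps of two public data sets, computed anew, whose bonds form, break and change in order between the same elements and in the same pattern as this one's.

The reactant `C[C:9](=O)/[C:5](C)=[C:7](/C)[C:8](N)=O` is a tetrasubstituted alkene: all four positions on the C5-C7 double bond carry carbon, and neither alkene carbon bears a hydrogen. C9 is the carbonyl carbon of the acetyl group, a ketone carbon bonded to oxygen, to a methyl carbon and to C5. C8 is the carbonyl carbon of the amide, bonded to oxygen, to the amide nitrogen and to C7. The configuration as drawn places the acetyl group and the amide group cis across the double bond, with the two methyl groups cis on the opposite side. C8 and C9 share no bond in the reactant; C9, C5, C7 and C8 lie in that order along an unbroken carbon chain. The reactant holds no ring, and neither product holds one. All four reacting atoms are carbons, and every bond that changes joins carbon to carbon. In this step two single bonds break, C8-C7 and C9-C5, and one new bond forms, C8-C9. The C7-C5 double bond as drawn becomes a triple bond. At the saddle point, C5, C7, C8 and C9 form a ring of four atoms. One molecule gives two, `C[C:9](=O)[C:8](N)=O` and `C[C:7]#[C:5]C`. The new C8-C9 bond joins the ketone carbon directly to the amide carbon, and C5 and C7, now triply bonded, each bear one methyl group.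

The geometries come from B3LYP-D3(BJ)/def2-SVP; the barriers, electronic energies in the gas phase, count from the minimum at the reactant end of the path. This step's barrier reads 89.1 kcal/mol at B3LYP/def2-SVP and 89.2 kcal/mol at B3LYP-D3(BJ)/def2-SVP, a move by +0.1 kcal/mol. Of its class 64 steps are computed alike: for them that move has a median of -0.1 kcal/mol, and eight of ten lie between -0.8 kcal/mol and +0.5 kcal/mol: this step lies inside that span. The class's median move, -0.1 kcal/mol, is small: what counts on a next step of this class computed alike is the allowance: the barrier at B3LYP/def2-SVP with the median added came within 0.7 kcal/mol of the barrier at B3LYP-D3(BJ)/def2-SVP in eight of ten or more of these steps. For this step too the sum came within the allowance: 89.0 kcal/mol, 0.2 kcal/mol from its barrier at B3LYP-D3(BJ)/def2-SVP; without the median added the miss is 0.1 kcal/mol; this step is itself among the 64 steps counted.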